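`[H]/N=[C:3](N)/[C:8](=[N:9]\[H])[C:5](C)=[CH:4]N`

Notes for later, the amidine shift. To make: C3-C4. To break: C8-C3. The reaction as drawn: `[H]/N=[C:3](N)/[C:8](=[N:9]\[H])[C:5](C)=[CH:4]N>>[H]/N=[C:3](\N)[C@@H:4](N)[C:5](C)=[C:8]=[NH:9]`. A carbon-carbon bond forms, a carbon-carbon bond breaks, a carbon-carbon single bond becomes a double bond and a carbon-carbon double bond becomes a single bond: this step and the other members of its class, steps that start from one molecule, taken from two public data sets and computed anew, share this pattern of bonds. Membership goes by the changing bonds and by which of them share an atom, not by what else the molecule bears; the largest member has 10 non-hydrogen atoms.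

Start with the reactant, one open chain that runs C3, C8, C5, C4. C3 is an amidine carbon: it carries an amino group and a double bond to an imine nitrogen, and its third bond goes to C8. C8 is an imine carbon, double-bonded to N9, and N9 carries one hydrogen. The remaining neighbour of C8 is C5. C5 carries a methyl group and a double bond to C4. C4, at the end of the chain, carries one hydrogen and an amino group, and that end, C5 and C4 with the amino group, is an enamine. In this single step C8-C5 rises to a double bond and C5-C4 drops to a single bond. The product has the amidine group on C4, which is a new stereocentre bearing hydrogen, the amino group, C3 and C5. C8 bears C5 and N9 alone, with a double bond to each, and the product is a ketenimine. At the saddle point C3, C4, C5 and C8 form a four-membered ring, with N9 outside it.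

In this class one molecule passes through the saddle point; level, geometries and harmonic frequencies: B3LYP-D3(BJ)/def2-SVP; an ideal gas, 298.15 K, 1 atm; barriers count from the minimum at the reactant end of the path. Zero-point energy, thermal enthalpy and entropy all change on the way up; the first two changes, and minus the temperature times the third, make the electronic barrier a free energy of activation. In free energy the barrier of this step reads 76.7 kcal/mol, in electronic energy 81.0 kcal/mol: they differ by the correction, -4.3 kcal/mol. The entropy term alone comes to -0.9 kcal/mol: a single molecule keeps its translation and nearly all its rotation on the way to the saddle point. Over 812 counted steps of the class: a median correction of -2.1 kcal/mol, -3.8 kcal/mol to -0.1 kcal/mol for four in five; this step's correction lies under that range. A margin of 2.0 kcal/mol around the electronic barrier less 2.1 kcal/mol took in at least four in five of these steps: keep it for a further step. Here: 81.0 kcal/mol less 2.1 kcal/mol leaves 78.9 kcal/mol, against 76.7 kcal/mol computed: 2.2 kcal/mol apart, outside the margin.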